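`CC(=O)[C:7]1=[CH:9][C@@:1]2(C)[CH:4]=[CH:6][C@@H:8]1[C:3](=O)[O:10]2`

The bridgehead C1 carries a methyl group and is bonded to the ring oxygen O10. The other bridgehead, C8, carries a hydrogen and is bonded to the carbonyl carbon C3, and its ring neighbour C7 carries the acetyl group. O10 and C3 are joined to each other, and this pair bridges C1 and C8. The carbocycle holds two double bonds, C7-C9 and C4-C6.

The reaction as drawn is `CC(=O)[C:7]1=[CH:9][C@@:1]2(C)[CH:4]=[CH:6][C@@H:8]1[C:3](=O)[O:10]2>>CC(=O)[c:7]1[cH:8][cH:6][cH:4][c:1](C)[cH:9]1.O=[C:3]=[O:10]`. The step drawn here, read from left to right, is a retro-Diels-Alder loss of carbon dioxide from the bicyclic adduct of a 2-pyrone and an alkyne. The bonds C8-C3 and C1-O10 break. C3 leaves with O10 as `O=C=O`, and the carbocycle becomes the benzene ring of `CC(=O)c1cccc(C)c1`.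

What might one expect from these structures? The forecaster reasoned that a bicyclic skeleton with two localized double bonds would gain a great deal by yielding a benzene ring and a very stable small molecule. It expected a strongly exothermic step with an early transition state. The forecaster argued that stretching C1-O10 would build positive character at C1, and that the methyl group and the adjacent double bond would stabilize it. It reasoned that developing charge at C8 would be less welcome next to the acetyl-bearing C7. The forecaster concluded that C1-O10 would lengthen first and that C8-C3 would lag. It pictured a path in two stages through one transition state, with the carbon-carbon cleavage coming after the saddle. The forecaster judged that the step would need heat, and that the lead of the carbon-oxygen cleavage would lower the cost somewhat.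

On what conventions do the numbers of the path rest? The level is B3LYP-D3(BJ)/def2-SVP in the gas phase and the energies are given in electronic energy, unless something else is named; a barrier is counted from the minimum at the reactant end of the path. By bond order is meant the Wiberg bond order in the IAO basis, by charge the IAO charge.

How do C1-O10 and C8-C3 stand on the climb? At 26% of the stretch of the path in which the bonds change the electronic energy at B3LYP-D3(BJ)/def2-SVP in the gas phase is 10.7 kcal/mol above the minimum at the reactant end of the path, with C8-C3 at 1.65 Å (bond order 0.76), C1-O10 at 1.86 Å (0.54).

Where does the transition state lie? The transition state lies at 34% of the stretch of the path in which the bonds change. The blind forecast that the transition state would be early holds: the two breaking bonds have made 37% of their change in bond order at the transition state, on average: by that measure (under 40% early, over 60% late) it is early; where it lies on the way, in per cent of the stretch, is another measure.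

How high is the transition state? The calculation gives a 16.4 kcal/mol barrier in electronic energy above the minimum at the reactant end of the path at ωB97M-V/def2-TZVP//B3LYP-D3(BJ)/def2-SVP in the gas phase. The path itself has an 11.3 kcal/mol barrier in electronic energy above the minimum at the reactant end of the path at B3LYP-D3(BJ)/def2-SVP in the gas phase. The blind forecast of 28.0 kcal/mol for the barrier in electronic energy above the minimum at the reactant end of the path at B3LYP-D3(BJ)/def2-SVP in the gas phase was 16.7 kcal/mol too high.

Do C1-O10 and C8-C3 change together or one after the other? The blind forecast that C1-O10 would change before C8-C3 along the path holds: along the path C1-O10 changes before C8-C3. C1-O10 is half changed at 34% of the stretch of the path in which the bonds change, and C8-C3 is half changed at 53% of that stretch. Turning to the shape of the path, the blind forecast that the path would run in two stages does not hold: the path has a single stage.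

What remains of C1-O10 and C8-C3 on the far side of the saddle? At 78% of the stretch of the path in which the bonds change the electronic energy at B3LYP-D3(BJ)/def2-SVP in the gas phase is 10.3 kcal/mol below the minimum at the reactant end of the path, with C8-C3 at 2.15 Å (bond order 0.19), C1-O10 at 2.26 Å (0.06). The point at 78% of that stretch is not the path's end: its energy stands 42.2 kcal/mol above the minimum at the product end of the path. The step has a reaction energy of -52.5 kcal/mol in electronic energy between the minima at the two ends of the path at B3LYP-D3(BJ)/def2-SVP in the gas phase.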